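Notes to self: the ring to look at is the five-membered ring of the product in `C[C:1]#[N+:9][O-:5].N#CC/[N:3]=[CH:7]/c1ccccc1>>C[C:1]1=[N:9][O:5][C@@H:7](c2ccccc2)[N:3]1CC#N`. The step drawn here, read from left to right, is a 1,3-dipolar cycloaddition of a nitrile oxide to an imine.

Three of its atoms, C1, N9 and O5, come from the nitrile oxide, and the other two, N3 and C7, come from the imine. The nitrile oxide `C[C:1]#[N+:9][O-:5]` is drawn with a triple bond between C1 and N9, a formal plus on N9 and a formal minus on O5; a methyl group hangs on C1. The imine `N#CC/[N:3]=[CH:7]/c1ccccc1` is drawn E, with its double bond between N3 and C7; a cyanomethyl group sits on N3, and a phenyl group and a hydrogen sit on C7. The product `CC1=NO[C@@H](c2ccccc2)N1CC#N` is a single uncharged molecule that holds every atom of both partners.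

Two bonds form. C1-N3 is new and ties the methyl-bearing carbon to the nitrogen with the cyanomethyl group. O5-C7 is new as well and ties the oxygen to the phenyl-bearing carbon. No bond breaks outright in the drawing. C1-N9 drops from a triple to a double bond, and N3-C7 drops to a single bond. The formal charges on N9 and O5 are gone on the product side. C7 is a stereocentre in the product, drawn as one enantiomer.

Throughout this class two molecules become one; each reaction energy is the difference between the separate, relaxed molecules of the two sides: what the product side has, less what the reactant side has; a single level serves throughout, B3LYP-D3(BJ)/def2-SVP in the gas phase, for geometries and harmonic frequencies too. The electronic reaction energy of this step, -36.5 kcal/mol, becomes -32.6 kcal/mol with zero-point energy: the correction amounts to +3.9 kcal/mol. Zero-point energy is what vibrations hold even at absolute zero; one molecule made from two has more vibrations than the two had together. For the 22,029 computed steps of whatever class in which two molecules become one, the largest with 28 non-hydrogen atoms, the corrections centre on a median of +4.5 kcal/mol, with four in five between +3.4 kcal/mol and +5.6 kcal/mol; without a class to go by, the estimate is the electronic reaction energy plus 4.5 kcal/mol, give or take 1.1 kcal/mol. That margin comes from the classes counted, most of them cycloadditions, and holds less often outside them. For the 74 steps counted in this class alone the correction has a median of +4.1 kcal/mol and spans +3.5 kcal/mol to +5.0 kcal/mol in four cases of five; this step's own correction lies inside that range. Knowing the class sharpens the estimate: add 4.1 kcal/mol to the electronic reaction energy of a further step to reach the one with zero-point energy, margin 0.9 kcal/mol, that range's farthest reach from its median; the margins told here describe the correction's spread, not the reaction energy's accuracy. For this step the count of molecules alone leads to -32.0 kcal/mol, the calculation to -32.6 kcal/mol: a gap of 0.6 kcal/mol, inside the count's margin of 1.1 kcal/mol. With the class known, -36.5 kcal/mol plus 4.1 kcal/mol comes to -32.4 kcal/mol, which leaves 0.2 kcal/mol to the computed -32.6 kcal/mol, inside the class's margin of 0.9 kcal/mol; on this step the class's rule is the closer of the two.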